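Start at the reactant end, with every bond still as drawn. The reactant `C=[C:9]1[N:5]=[NH+:7][C-:6](N)[CH2:2]1` is a ring of five atoms: C9, N5, N7, C6 and C2. C9 carries a methylene group outside the ring and is joined to N5 and to C2. N5 is doubly bonded to N7, which bears a hydrogen and a formal positive charge. C6 bears an amino group and a formal negative charge, and it sits between N7 and the ring methylene C2.

The product `C=[C:9]=[N:5][NH:7][C:6](N)=[CH2:2]` is an open chain. Comparing the two drawings atom by atom shows what has to happen. C2-C9 breaks, and this is the only bond of the ring that is lost. C6-C2 rises to a double bond, so C2 ends as a terminal methylene carbon. N5-C9 rises to a double bond, which leaves C9 doubly bonded on both sides. N5-N7 drops to a single bond. The formal charges on N7 and C6 are gone in the product. The reacting atoms form a ring of five at the transition state.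

A drawing says what changes and says nothing about how. Several things have to be known. How long is C2-C9 at the start of the change, and how much of its bond order remains at the top? Where along the path does the transition state lie? Does the ring open in a single act or in separate phases? How high is the barrier?

None of this can be read until the conventions are fixed. On the bonding side, the bond orders are of Wiberg's kind, in the IAO basis and the charges are IAO charges. On the energy side, what follows is electronic energy at B3LYP-D3(BJ)/def2-SVP in the gas phase wherever nothing else is named, with each barrier counted from the minimum at the reactant end of the path.

The bond to watch is C2-C9, and the place to begin is the start of the stretch. In the computed path, 2% into the stretch of the path in which the bonds change, the electronic energy at B3LYP-D3(BJ)/def2-SVP in the gas phase stands at 7.8 kcal/mol above the minimum at the reactant end of the path; C2-C9 is 1.64 Å long (bond order 0.93).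

The next thing to look at is the same bond near the top of the profile, where its length and its bond order tell how much of it is left. There, 52% into that stretch the energy stands at 27.6 kcal/mol; C2-C9 is 2.10 Å long (bond order 0.48).

That raises the matter of where the change in this bond reaches its midpoint. By the computed bond orders, C2-C9 is half changed at 49% of the stretch of the path in which the bonds change.

And the saddle point itself? On the same scale, the transition state lies at 53% of that stretch. A position on the path still needs a verdict on the character of the structure found there: judged by how far the bond changes have come, the transition state is central.

What of the course of the ring opening as a whole? According to the calculation, the path runs in one stage.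

The height is what remains to be asked. The opening of the ring costs a barrier of 27.6 kcal/mol in electronic energy above the minimum at the reactant end of the path at B3LYP-D3(BJ)/def2-SVP in the gas phase. A sceptic asks for a second opinion on the same geometries, and the second level returns a barrier of 29.3 kcal/mol in electronic energy above the minimum at the reactant end of the path at ωB97M-V/def2-TZVP//B3LYP-D3(BJ)/def2-SVP in the gas phase.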